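`Fc1ccc([C:3]2=[CH:4][CH2:5]O[CH2:6]2)cc1`

Which bonds are made and broken among H5, H6, C5, C6 and the ring carbons C3 and C4 is read from the labelled reaction: `Fc1ccc([C:3]2=[CH:4][CH2:5]O[CH2:6]2)cc1>>Fc1ccc(-[c:3]2[cH:4][cH:5]o[cH:6]2)cc1.[H][H]`. The step drawn here, read from left to right, is a loss of dihydrogen from a five-membered ring (a 1,4-elimination across the ring).

The reactant, `Fc1ccc([C:3]2=[CH:4][CH2:5]O[CH2:6]2)cc1`, is a five-membered ring of four carbons and one oxygen, and it carries a para-fluorophenyl group. Read round the ring, C3 bears the aryl group and is joined by a double bond to C4. C4 bears one hydrogen and is joined by a single bond to C5. C5 is a methylene carbon bonded to the ring oxygen, and that oxygen is bonded to C6, a second methylene carbon, which closes the ring at C3. The two hydrogens that leave stand on different carbons: H5 on C5 and H6 on C6. Each of these two carbons is bonded to the ring oxygen and also carries one further hydrogen, which stays on it through the step. The aryl group stays attached to C3.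

One bond forms: H5-H6 forms, and it joins the two departing hydrogens into `[H][H]`. Two bonds break: H5-C5 breaks, and C6-H6 breaks. Three ring bonds change their order: C5-C4 rises to a double bond, C3-C6 rises to a double bond, and C4-C3 drops to a single bond. The organic product, `Fc1ccc(-[c:3]2[cH:4][cH:5]o[cH:6]2)cc1`, is a furan ring, and C5 and C6 now each bear one hydrogen.

Counted from the reactant at its lowest located minimum; in this class one molecule passes through the saddle point; all at B3LYP-D3(BJ)/def2-SVP in the gas phase, the geometries and harmonic frequencies too. Added here is the change in zero-point energy, the energy that a molecule's vibrations keep even at absolute zero. This reaction's barrier: 51.5 kcal/mol in electronic energy, 46.9 kcal/mol with zero-point energy; the correction is -4.6 kcal/mol. In the 159 reactions counted for this class the median correction is -4.6 kcal/mol, four in five from -5.1 kcal/mol to -4.5 kcal/mol. What to try on a further reaction of the class: take off 4.6 kcal/mol, allow a margin of 0.5 kcal/mol; at least four cases in five stayed inside that. Here: 51.5 kcal/mol less 4.6 kcal/mol leaves 46.9 kcal/mol, against 46.9 kcal/mol computed: 0.0 kcal/mol apart, inside the margin.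

How often such an estimate holds was counted on some computed cases of the class; for further cases it may hold less often.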